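Same two starting structures on all four paths: the diene `C[Si](C)(C)[C:4]1=[CH:3]C[CH:2]=[CH:8]1` and the aldehyde `FC[CH:5]=[O:9]`. The diene ring has five atoms, with the trimethylsilyl group on C4 and a methylene linking C3 and C2. The diene ends are C3 and C2; the aldehyde brings C5 and O9, with a fluoromethyl group on C5. What differs is which end takes which aldehyde atom. On the para paths C2-C5 and C3-O9 form; the exo para case looks like `C[Si](C)(C)[C:4]1=[CH:3]C[CH:2]=[CH:8]1.FC[CH:5]=[O:9]>>C[Si](C)(C)[C:4]1=[CH:8][C@H:2]2C[C@@H:3]1[O:9][C@@H:5]2CF`. On the meta paths C3-C5 and C2-O9 form; the endo meta case looks like `C[Si](C)(C)[C:4]1=[CH:3]C[CH:2]=[CH:8]1.FC[CH:5]=[O:9]>>C[Si](C)(C)[C:4]1=[CH:8][C@H:2]2C[C@@H:3]1[C@@H:5](CF)[O:9]2`. Each pairing then goes by two names, exo and endo, with the same new bonds under both. Common to all four: C5-O9 drops to a single bond, C3-C4 drops to a single bond, C2-C8 drops to a single bond, and C4-C8 rises to a double bond. At each transition state the reacting atoms form a ring of six atoms.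

Open for now: how far has each new bond come at its transition state? How high is each barrier? Do the names exo and endo, or para and meta, line up with the barriers? Which new bond has come further on each path?

Conventions for the bond changes: the bond orders are of Wiberg's kind, in the IAO basis and the charges are IAO charges, at B3LYP-D3(BJ)/def2-SVP. Walking the paths in turn, C2-C5 has made 54% of its change in bond order at the transition state of the exo para path, while C3-O9 has made 34% of its change in bond order. The other pairing next: C3-C5 has made 53% of its change in bond order at the transition state of the endo meta path, while C2-O9 has made 34% of its change in bond order. Same pairing under the exo name: C3-C5 has made 56% of its change in bond order at the transition state of the exo meta path, and C2-O9 has made 32% of its change in bond order. Back to the para pairing under the endo name: C2-C5 has made 53% of its change in bond order at the transition state of the endo para path, and C3-O9 has made 35% of its change in bond order.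

Now the energies: here the level is ωB97M-V/def2-TZVP//B3LYP-D3(BJ)/def2-SVP in the gas phase, energies are told in electronic energy and a barrier is measured from the separated molecules, save where something else is named. Side by side, in rising order of the barrier in electronic energy above the separated molecules at ωB97M-V/def2-TZVP//B3LYP-D3(BJ)/def2-SVP in the gas phase: the endo para path, 15.1 kcal/mol, and the endo meta path, 15.2 kcal/mol, about the same; the exo para path, 17.0 kcal/mol, and the exo meta path, 17.1 kcal/mol, about the same. Within the endo pair, the barrier in electronic energy above the separated molecules at ωB97M-V/def2-TZVP//B3LYP-D3(BJ)/def2-SVP in the gas phase of the endo meta path and that of the endo para path lie 0.1 kcal/mol apart, which counts as about the same. On that pair, the endo para path and the endo meta path lie too close to name a winner. Against the exo para path, the barrier in electronic energy above the separated molecules at ωB97M-V/def2-TZVP//B3LYP-D3(BJ)/def2-SVP in the gas phase of the endo para path lies 1.9 kcal/mol below that of the exo para path. Against the exo meta path, the barrier in electronic energy above the separated molecules at ωB97M-V/def2-TZVP//B3LYP-D3(BJ)/def2-SVP in the gas phase of the endo para path lies 2.0 kcal/mol below that of the exo meta path. Across the series the calculation has a range of 2.0 kcal/mol between the lowest and the highest value of the barrier in electronic energy above the separated molecules at ωB97M-V/def2-TZVP//B3LYP-D3(BJ)/def2-SVP in the gas phase in the series.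

Back to the bonds at the saddle points. Taking the two new bonds against each other, at the transition state of the exo para path, C3-O9 is less advanced than C2-C5. In the meta pairing, at the transition state of the endo meta path, C2-O9 is less advanced than C3-C5, and at the transition state of the exo meta path, C3-C5 is further along than C2-O9. As for position along the path, the transition state is central in all four paths.

What charge does the aldehyde oxygen carry at these saddle points? The exo pair shows a charge of -0.49 e on O9 at the transition state of the exo para path and a charge of -0.49 e on O9 at the transition state of the exo meta path. The endo pair shows a charge of -0.48 e on O9 at the transition state of the endo meta path and a charge of -0.48 e on O9 at the transition state of the endo para path.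

And the products? In rising order of the reaction energy in electronic energy between the separate, relaxed molecules of the two sides at ωB97M-V/def2-TZVP//B3LYP-D3(BJ)/def2-SVP in the gas phase: the endo para path, -16.8 kcal/mol, and the endo meta path, -16.7 kcal/mol, and the exo meta path, -16.6 kcal/mol, and the exo para path, -16.5 kcal/mol, about the same.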